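For the step `c1ccc(C/[CH:2]=[CH:8]\[O:7][CH2:9][C:1]#[CH:3])cc1>>c1ccc(C[C@@H:2]([CH:3]=[C:1]=[CH2:9])[CH:8]=[O:7])cc1`, how far along its path does the saddle point lie, and where does that place the step among others of its class?

The bond to be made is C2-C3, and the bond to be broken is O7-C9. The step drawn here, read from left to right, is a propargyl Claisen-type [3,3]-sigmatropic rearrangement to an allene.

The reactant is an ether. O7 joins C8, a carbon of an alkene, to C9, a methylene carbon. C8 is double-bonded to C2 and carries one hydrogen. C2 carries one hydrogen and a benzyl group, whose methylene carbon stands between C2 and the phenyl ring. On the other side of O7, C9 carries two hydrogens and is attached to C1, the inner carbon of a terminal alkyne. C1 bears no hydrogen, and C3, the outer alkyne carbon, bears one. Read along the molecule, the reacting atoms form an open chain: C2, C8, O7, C9, C1, C3. The two ends of that chain, C2 and C3, are unbonded in the reactant.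

In the product, C2-C3 is a new bond and O7-C9 is gone. The remaining bonds of the chain change their order. C2-C8 drops to a single bond, and C8-O7 rises to a double bond, which makes C8 and O7 the carbon and oxygen of an aldehyde group, with the hydrogen of C8 still in place. C9-C1 rises to a double bond. C1-C3, a triple bond in the reactant, is a double bond in the product. C3, C1 and C9 are therefore the three carbons of an allene, with C9 as its methylene end and C1 as its central carbon. C2 now bears four different groups: its hydrogen, the benzyl group, the aldehyde carbon C8 and the allene carbon C3. It is a stereocentre, with the configuration as drawn. At the saddle point, the atoms C2, C8, O7, C9, C1 and C3 form a ring of six atoms.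

Counted from the minimum at the reactant end of the path, the energies are electronic, at B3LYP-D3(BJ)/def2-SVP in the gas phase; how far a bond has come is measured by the share made of its change in Wiberg bond order from end to end of the path. 27.4 kcal/mol up to the saddle point, -24.3 kcal/mol from end to end of the path. The saddle point has C2-C3 at 2.26 Å (bond order 0.30) and O7-C9 at 1.82 Å (bond order 0.51). At the saddle point the two forming and breaking bonds have come 38% of their way on the mean; its class, 190 steps computed alike, has a median of 38%, with eight of ten from 35% to 41%: this step lies inside that span. Of these steps the half with a reaction energy of -24.2 kcal/mol or under has its saddle points at a median of 37%, the other half at 40%: in this class the bonds have come less far at the saddle points of the more downhill steps; this step is of the more downhill half. Three classes, computed alike and ordered by their median reaction energies, each with that median and, behind it, the median of how far the bonds have come at its saddle points: 231 steps of the kind a diimide reduction of an alkene: -71.4 kcal/mol, 21%; this step's own class, 190 steps: -24.2 kcal/mol, 38%; 182 steps of the kind a loss of carbon monoxide from a pyrrole-2,3-dione to an imidoylketene: +37.8 kcal/mol, 74%. Eight of ten or more of the steps of this step's class keep within 3 points of its median; allow for as much on a next step of the class; less far the more downhill that next step is. At the more reliable ωB97M-V/def2-TZVP the median reaction energy for the loss of carbon monoxide from a pyrrole-2,3-dione to an imidoylketene would be about +29 kcal/mol in place of +37.8 kcal/mol.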